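Which groups sit on the reacting atoms can be read from the step as drawn: `C[c:9]1[n:3][n:4][cH:10][n:6][n:8]1.CC[C:2](C(=O)OC)=[CH2:5]>>CC[C@@:2]1(C(=O)OC)[C@H:10]2[N:4]=[N:3][C@:9](C)([N:8]=[N:6]2)[CH2:5]1`.

The step drawn here, read from left to right, is a Diels-Alder reaction of an azine with an alkene or allene.

What are the two molecules on the left? One is a tetrazine, a six-membered ring of four nitrogen atoms and two carbon atoms, C9 and C10, which face each other across the ring. The other is a methyl ester whose alkene carbons, C2 and C5, are joined by the double bond C5-C2.

What sits at the four atoms that meet? C9 carries a methyl group and C10 a hydrogen. C2 carries an ethyl group and the ester group, and C5 is a methylene end.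

Which bonds are new? Two bonds form: C9-C5 joins the methyl-bearing ring carbon to the methylene end, and C10-C2 joins the hydrogen-bearing ring carbon to the ester-bearing carbon.

Which bonds are gone? No pair of atoms bonded on the left stands apart on the right. C5-C2 drops to a single bond. C9-N3, C9-N8, N4-C10 and N6-C10 each drop to a single bond, and N3-N4 and N8-N6 each rise to a double bond.

What is the one molecule on the right? It is a bicycle with C9 and C10 as bridgeheads, linked by three two-atom bridges: N3-N4, N8-N6 and C5-C2. C2, C9 and C10 are stereocentres as drawn.

The level is B3LYP-D3(BJ)/def2-SVP in the gas phase, for geometries and harmonic frequencies too; the class is one in which two molecules become one; each reaction energy is the difference between the separate, relaxed molecules of the two sides: what the product side has, less what the reactant side has. A correction of +4.1 kcal/mol leads from this step's reaction energy of -19.7 kcal/mol in electronic energy to -15.6 kcal/mol with zero-point energy. Zero-point energy is what vibrations hold even at absolute zero; where two molecules join, part of their translation and rotation turns into new vibrations, which add to the product side's zero-point energy. Class aside, over 22,029 computed steps in which two molecules become one, none larger than 28 non-hydrogen atoms, the corrections have their median at +4.5 kcal/mol; +3.4 kcal/mol to +5.6 kcal/mol holds four in five; so a step of no known class is estimated by its electronic reaction energy plus 4.5 kcal/mol, with 1.1 kcal/mol as the margin. That count is mostly of cycloadditions, though, and a whole class of any kind can lie outside its margin. The 586 steps counted for this class have their median correction at +4.1 kcal/mol, and four in five of the corrections lie between +3.6 kcal/mol and +4.6 kcal/mol; this step's own correction lies inside that range. To estimate the reaction energy with zero-point energy of a further step of this class, add 4.1 kcal/mol to its electronic reaction energy and allow 0.5 kcal/mol (how far that range reaches from its median); it is the correction's spread that the margin measures: how accurate the reaction energy is at this level is another matter. This step by the coarser rule: -15.2 kcal/mol, against -15.6 kcal/mol from the calculation, a gap of 0.4 kcal/mol, inside that rule's margin of 1.1 kcal/mol. The class's rule on this step: -19.7 kcal/mol plus 4.1 kcal/mol gives -15.6 kcal/mol, which is the computed value to the tenth; on this step the class's rule is the closer of the two.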